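How high is the barrier for `c1(OC)c(cc2c(c(C)n[c:4]([O-:2])c2NC(OCC=C)=O)c1)OC.C[CH2:9][Br:6]>>C(Nc1c2cc(OC)c(cc2c(C)n[c:4]1[O:2][CH2:9]C)OC)(OCC=C)=O.[Br-:6]`, and how long are the two changing bonds at the saddle point?

Let us take that slowly, and look first through the eyes of someone who has only the structures. The forecaster pictured a single backside attack. O2 would reach C9 of the bromoethane, and bromide would leave from the opposite side. In kind, the step is a halide displacement at carbon by an aryloxide.

How high should the climb be? The forecaster judged the nucleophile a fairly tame anion. It reasoned that the charge on O2 would be spread into the ring nitrogen and the ring system. The neighbouring carbamate group should steady the starting anion as well, and that gain should be partly given up at the saddle point. The methoxy groups were thought to be too remote to help much. The primary carbon C9 with its methyl branch should react a little slower than a methyl halide.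

The forecaster expected the attraction between ion and dipole to draw the electronic energy of the transition state close to that of the separated partners. It reasoned that this energy would lie somewhat above them for so delocalised an anion. Joining two species into one at standard pressure should then cost a further amount of free energy. The forecaster concluded that these two contributions would set the barrier.

What of the bonds? At the transition state C9 should flatten, with the new bond to O2 forming and C9-Br6 stretching. The forecaster assumed that both lengths would be typical of oxygen anions attacking alkyl bromides.

Now for the calculation itself. Energies are gas-phase free energy (low modes treated after Grimme, 298 K, 1 atm), measured from the isolated molecules, unless noted. The source of both geometries and energies is the neural network potential OrbMol v2.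

The calculation returns a barrier of 15.8 kcal/mol; the blind forecast of 16.0 kcal/mol for the barrier turned out 0.2 kcal/mol too high. The equation as drawn comes with a reaction energy that comes to -8.4 kcal/mol between the separate, relaxed molecules of both sides. The barrier rests on a single starting conformer.

Let us look next at the bonds themselves. Here the charges and the Wiberg bond orders were taken from GFN2-xTB. The optimised transition state has O2-C9 with a bond order of 0.31 at the transition state and C9-Br6 with a bond order of 0.52. Beside them stands C4-O2 with a bond order of 1.34.

Now the lengths, one bond at a time. C9-Br6 is the bond that breaks. The bromoethane shows C9-Br6 of length 1.98 Å at the reactant end of the path. Next comes C9-Br6 measuring 2.46 Å at the saddle; the guess of 2.40 Å for C9-Br6 lay 0.06 Å too short.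

O2-C9 is the new bond. The product shows an O2-C9 separation of 1.46 Å at the end of the path. Next comes O2-C9 measuring 2.06 Å at the saddle; the forecast of 2.00 Å for O2-C9 ended up 0.06 Å too short. The potential was trained to match ωB97M-V/def2-TZVPD.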